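Start with the drawing, and you can read off what sits at the reacting atoms: `N[CH:9]=[O:5].NC(N)[CH3:2]>>NC(N)[CH2:2][CH:9](N)[OH:5]`. On C9 there is an amino group, and next to C2 stands a carbon carrying two amino groups. The steps classed with this one are steps that start from two molecules, taken from a public data set and computed anew; they share one pattern of bonds with it: a carbon-carbon bond forms, a hydrogen-oxygen bond forms, a carbon-hydrogen bond breaks and a carbon-oxygen double bond becomes a single bond. The sorting looks at the changing bonds and at which of them share an atom, at nothing beyond in the molecules; the members hold up to 10 non-hydrogen atoms.

What are the two molecules? `N[CH:9]=[O:5]` is formamide: C9 holds a hydrogen and a double bond to O5. `[CH3:2]C(N)N` is a two-carbon chain whose methyl end is C2, and H2 is one of the three hydrogens on that methyl carbon. Where does H2 end up? On O5: C2-H2 breaks and O5-H2 forms. C9-C2 forms as the new carbon-carbon link between the two molecules, and C9-O5 drops to a single bond. Which atoms take part at the saddle point? You count C9, C2, H2 and O5, and there these reacting atoms form a ring of four atoms. What do you find in the product, `NC(N)[CH2:2][CH:9](N)[OH:5]`? C9 now bears C2 and a hydroxyl group at O5, and C2 is a methylene carbon bonded to C9.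

The two barriers told here count from the separated molecules; in this class two molecules meet at the saddle point; all at B3LYP-D3(BJ)/def2-SVP in the gas phase, the geometries and harmonic frequencies too. A barrier with zero-point energy is the electronic barrier plus the change in the energy that vibrations retain at absolute zero. This step's barrier goes from 72.7 kcal/mol in electronic energy to 71.2 kcal/mol with zero-point energy: by -1.5 kcal/mol. Among 86 steps of this class the correction runs from -2.9 kcal/mol to -1.0 kcal/mol in four cases of five, with -2.0 kcal/mol as its median; the step told here lies inside that range. A margin of 1.0 kcal/mol around the electronic barrier less 2.0 kcal/mol took in at least four in five of these steps: keep it for a further step. Checked on this step itself: 70.7 kcal/mol from the rule, 71.2 kcal/mol from the calculation, a distance of 0.5 kcal/mol, inside the margin.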